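Start with what the forecaster had in front of it: the two drawn structures, the bonds that change, and the questions asked. It had no energy, no length and no bond order from any calculation. You are in the same position for the next few minutes, so look at the reactant `Cc1ccc([C:2]2=[CH:3][CH:1]=[CH:4]C[CH2:6]2)cc1` and the product `Cc1ccc([C:2]2=[CH:6]C[CH2:4][CH:1]=[CH:3]2)cc1`.

What can you read off the drawing? The reactant is a six-membered ring carrying two double bonds and a tolyl group on C2. C6 is a saturated ring carbon next to C2, and it carries H6. In the product the former H6 stands on C4. So H6-C6 breaks and H6-C4 forms. C6-C2 rises to a double bond, and C3-C1 rises to a double bond. C2-C3 drops to a single bond, and C1-C4 drops to a single bond. That is the whole event: one hydrogen changes its carbon and the two double bonds each move by one position.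

How did the forecast run from here? The forecaster reasoned that the hydrogen would cross in a single pericyclic act, shared between its two carbons at the top. It thought that the ring would already keep the five carbons in the shape needed for the transfer. The forecaster argued that the barrier should nevertheless be set by the cost of loosening a strong bond to hydrogen while the new one is only partly made. The forecaster judged that the aryl group would do little to ease the climb. For the geometry, it pictured the hydrogen midway, and it expected both partial bonds to be stretched beyond a normal bond to hydrogen, by the same amount. The transition state was therefore expected to be central.

Now to the calculation, and geometry comes first. Where does the hydrogen begin? The optimised path starts with H6-C6 measuring 1.11 Å at the reactant end of the path. At the top, the new bond appears as H6-C4 measuring 1.51 Å at the transition state. On that distance, the forecast of 1.43 Å for H6-C4 came out 0.08 Å too short, which counts as a hit. The old bond is found as H6-C6 measuring 1.52 Å. The forecast of 1.43 Å for H6-C6 came out 0.09 Å too short, which counts as a hit. The saddle point carries a single imaginary frequency of 1544i cm-1.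

How far have the bonds come? You need a convention before you can say so: bond orders are Wiberg bond orders in the IAO basis and charges are IAO charges, at B3LYP-D3(BJ)/def2-SVP. With that in hand, H6-C4 has made 47% of its change in bond order at the transition state, and H6-C6 has made 53% of its change in bond order. For the pair as a whole, on average the two forming and breaking bonds stand at 50% of their change in bond order. The ring skeleton takes part as well, with C6-C2 with a bond order of 1.35 and C2-C3 with a bond order of 1.38. As to where the saddle point lies on the way across, the blind forecast that the transition state would be central holds: the transition state is central.

What remains is the height of the climb. One more convention is needed: energies are given in electronic energy at ωB97X-D/def2-TZVP//B3LYP-D3(BJ)/def2-SVP in the gas phase, unless something else is named, and a barrier is counted from the reactant at its lowest located minimum. The two sides of the reaction are separated by a 1.0 kcal/mol reaction energy in electronic energy between the separate, relaxed molecules of the two sides at ωB97X-D/def2-TZVP//B3LYP-D3(BJ)/def2-SVP in the gas phase. How high is the top? The computed answer is a 45.3 kcal/mol barrier in electronic energy above the reactant at its lowest located minimum at ωB97X-D/def2-TZVP//B3LYP-D3(BJ)/def2-SVP in the gas phase. Set against this number, the blind forecast of 36.0 kcal/mol for the barrier in electronic energy above the reactant at its lowest located minimum at ωB97X-D/def2-TZVP//B3LYP-D3(BJ)/def2-SVP in the gas phase came out 9.3 kcal/mol too low.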